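What can be trusted before any number is on hand? Only the drawing. The reactant `C[c:1]1o[c:3](N)[cH:7][c:9]1N` is a five-membered ring with one oxygen. That oxygen is joined to both C1 and C3. C1 carries a methyl group, C3 carries an amino group, C9 carries a second amino group, and C7 carries only a hydrogen. The product is `C[C:1]12O[C:3]1(N)[CH:7]=[C:9]2N`. One new bond appears in it: C3-C1 forms across the ring. The oxygen, C1 and C3 then make a three-membered ring, and C1, C3, C7 and C9 make a four-membered one that shares the C3-C1 edge. As drawn, C3-C7 drops to a single bond, C9-C7 rises to a double bond, and C1-C9 drops to a single bond. No bond of the drawing breaks.

What would one expect from that alone? The forecaster reasoned that the product holds two small fused rings and gives up the delocalization of the reactant, so that the step should cost much energy. The forecaster concluded that the transition state would therefore look like the product and would come late. The forecaster thought that the amino and methyl groups would take something off the barrier, but that they could not remove the main cost. The forecaster pictured one motion that makes the bond, so it expected a single stage through a single transition state.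

Each of these claims needs a number, and a number needs a convention. For everything below, the level is B3LYP-D3(BJ)/def2-SVP in the gas phase and the energies are given in electronic energy, unless something else is named; a barrier is counted from the minimum at the reactant end of the path. Where bond orders appear, the bond orders are of Wiberg's kind, in the IAO basis.

How close are C1 and C3 on the way up, and what has been paid there? The calculation gives this answer: at 24% of the stretch of the path in which the bonds change the electronic energy at B3LYP-D3(BJ)/def2-SVP in the gas phase is 76.3 kcal/mol above the minimum at the reactant end of the path, with C3-C1 at 1.91 Å (bond order 0.30).

Where on the path does the top lie? According to the calculation, the transition state lies at 36% of the stretch of the path in which the bonds change. On the position of that top: the blind forecast that the transition state would be late does not hold: judged by how far the bond changes have come, the transition state is early.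

How high is it? The calculation gives a barrier of 77.0 kcal/mol in electronic energy above the minimum at the reactant end of the path at B3LYP-D3(BJ)/def2-SVP in the gas phase. Does a second method on the same geometry tell something else? It gives a barrier of 75.6 kcal/mol in electronic energy above the minimum at the reactant end of the path at ωB97M-V/def2-TZVP//B3LYP-D3(BJ)/def2-SVP in the gas phase. On the height: the blind forecast of 55.0 kcal/mol for the barrier in electronic energy above the minimum at the reactant end of the path at B3LYP-D3(BJ)/def2-SVP in the gas phase came out 22.0 kcal/mol too low.

What remains to be checked is the far side of the top, where the new bond should be looked at again along with the energy. The calculation finds that at 96% of the stretch of the path in which the bonds change the electronic energy at B3LYP-D3(BJ)/def2-SVP in the gas phase is 66.4 kcal/mol above the minimum at the reactant end of the path, with C3-C1 at 1.49 Å (bond order 0.85).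

The final question is whether the bond changes come in separate episodes along the way. On the shape of the path: the blind forecast that the path would run in one stage holds: along the path the bonds change in one stage.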